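The reaction as drawn shows which groups stand on the reacting atoms: `C/[N:6]=[N+:3](\C)[N-:8]C(=O)C(F)(F)F.C[C:7](CC#N)=[CH2:1]>>C[N:6]1[N:3](C)[N:8](C(=O)C(F)(F)F)[CH2:1][C@:7]1(C)CC#N`.

As drawn, from left to right, this step is a 1,3-dipolar cycloaddition of an azimine to an alkene.

What does the azimine carry? Its three nitrogens run in the sequence N6, N3, N8. A methyl group stands on N6 and a second methyl group on N3, the middle atom, which bears the formal positive charge. N8 bears the formal negative charge and a trifluoroacetyl group, bonded through its carbonyl carbon.

What does the alkene carry? Its double bond joins C1 and C7. C1 is a bare methylene end with two hydrogens. C7 bears both substituents, a methyl group and a cyanomethyl group, whose methylene carbon separates the cyano group from C7.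

Which bonds change? Two bonds form: N6-C7 joins the methyl-bearing terminal nitrogen to the substituted alkene carbon, and N8-C1 joins the acylated nitrogen to the methylene end. N6-N3 drops to a single bond, and C7-C1 drops to a single bond.

What is the product? It is a five-membered ring, three nitrogens in a row closed by two carbons, and it carries no formal charges. C7 bears four different groups, and the product is drawn with one configuration at that centre.

As its zero a barrier has the separated molecules; all barriers rest on electronic energies from B3LYP-D3(BJ)/def2-SVP; no structure was relaxed in a solvent model: each such model acts on the gas-phase geometries as they are.

From the gas phase to a conductor-like polarizable continuum model of toluene this step's barrier goes from 2.4 kcal/mol to 6.6 kcal/mol; that makes a shift of +4.2 kcal/mol.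

Among the steps counted for the class, 203 in all, the shifts centre on a median of +2.3 kcal/mol, with eight of ten inside +1.0 kcal/mol to +3.5 kcal/mol; this step, itself counted, lies above that span.

Turning to a further step of this class, its barrier in the gas phase plus 2.3 kcal/mol stands for the one in the conductor-like model of toluene, in most cases within 1.3 kcal/mol (so far does the span reach from its median); no error of a continuum model is in that margin, only the spread of the shift; more than half of the median shift is margin here (1.3 kcal/mol of 2.3 kcal/mol): the direction carries to a further step, the size much less so.

On the present step 2.4 kcal/mol plus 2.3 kcal/mol comes out at 4.7 kcal/mol, beside 6.6 kcal/mol computed in the conductor-like model of toluene; the gap, 1.9 kcal/mol, lies outside the margin; without the 2.3 kcal/mol of the rule the gap is 4.2 kcal/mol.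

How often such an estimate holds was counted on some computed cases of the class; for further cases it may hold less often.

This step's gas-phase barrier is better taken from ωB97M-V/def2-TZVP, which on the same geometries gives 11.0 kcal/mol.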